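The ring of atoms in which the bonds change exists at the saddle point of this reaction: `C[C:2](=[O:3])[O:4][C@@H:6](C(=O)C(F)(F)F)[CH3:9]>>C[C:2]([OH:3])=[O:4].O=C(C(F)(F)F)[CH:6]=[CH2:9]`. The step drawn here, read from left to right, is an ester pyrolysis (syn elimination of an acid from a carboxylic or carbonic ester).

The reactant, `C[C:2](=[O:3])[O:4][C@H:6]([CH3:9])C(=O)C(F)(F)F`, is an acetate ester of a secondary carbon. C2 carries a methyl group, a double bond to O3 and a single bond to O4, and O4 links C2 to C6. C6 is a stereocentre as drawn, and it bears four different groups: O4, one hydrogen, the methyl carbon C9 and a ketone carbon that carries a trifluoromethyl group. C9 carries three hydrogens, and H9 is the one among them that moves. The methyl group on C2, the ketone group and the trifluoromethyl group carry no labels, and none of their bonds stands among the bonds that change.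

Six atoms take part: C2, O3, H9, C9, C6 and O4. At the saddle point they form a ring, joined in that sequence. Two bonds break, H9-C9 and C6-O4, and one bond forms, H9-O3. Three further bonds change their order as drawn: C9-C6 rises to a double bond, O4-C2 rises to a double bond, and C2-O3 drops to a single bond.

Two molecules result. One is acetic acid, `C[C:2](=[O:4])[OH:3]`, whose oxygens have exchanged roles: O3, the carbonyl oxygen of the ester, now bears H9, and O4, the oxygen that linked the ester to C6, is now the carbonyl oxygen. The other is the vinyl ketone `[CH2:9]=[CH:6]C(=O)C(F)(F)F`, whose new double bond joins C6, which keeps its hydrogen and the trifluoroacetyl group, to C9, now a methylene end.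

Counted from the reactant at its lowest located minimum; in this class one molecule passes through the saddle point; all at B3LYP-D3(BJ)/def2-SVP in the gas phase, the geometries and harmonic frequencies too. Vibrations keep half a quantum each even at absolute zero: the zero-point energy; its change on the way to the saddle point goes into the barrier. A correction of -4.1 kcal/mol leads from 47.1 kcal/mol in electronic energy to 43.0 kcal/mol with zero-point energy. In the 208 reactions counted for this class the median correction is -4.7 kcal/mol, four in five from -5.1 kcal/mol to -4.2 kcal/mol. Among these reactions a correction of -4.7 kcal/mol brought the electronic barrier to the one with zero-point energy, within a margin of 0.5 kcal/mol, in at least four cases in five. What the median correction gives here, 42.4 kcal/mol, misses the computed 43.0 kcal/mol by 0.6 kcal/mol: outside the margin.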